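In `C=[C:7](C/[CH:6]=[N:1]/C)[CH2:3][NH2:9]` the carbon C7 belongs to a terminal alkene and carries two methylene arms. One arm is C3, which bears the primary amine nitrogen N9 with its hydrogen H9. The other arm leads to C6, the carbon of an imine whose nitrogen N1 holds a methyl group.

What has to happen to reach `[NH:9]=[CH2:3]` and `C=[C:7]1C[CH:6]1[NH:1]C`? The bond C3-C7 breaks and N9-H9 breaks, so the aminomethyl arm leaves as a molecule of its own. In that fragment C3-N9 rises to a double bond. In the remaining fragment C7-C6 forms and closes a three-membered carbon ring that keeps the methylene group outside it. N1-H9 forms, and C6-N1 drops to a single bond, which leaves a secondary amine on the ring.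

How are these changes arranged at the saddle point? The reacting atoms N1, C6, C7, C3, N9 and H9 form a ring of six atoms there, and H9 passes from one nitrogen to the other across it.

How high is the climb to that saddle point? A convention comes before any energy: what follows is electronic energy at B3LYP-D3(BJ)/def2-SVP in the gas phase wherever nothing else is named, with each barrier counted from the minimum at the reactant end of the path. For this step the calculation gives a barrier in electronic energy above the minimum at the reactant end of the path at B3LYP-D3(BJ)/def2-SVP in the gas phase that comes to 76.0 kcal/mol. Where does the path end? The calculation gives a reaction energy of 42.6 kcal/mol in electronic energy between the minima at the two ends of the path at B3LYP-D3(BJ)/def2-SVP in the gas phase.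

How much do these numbers move when another level is applied as a single point to the same optimised structures? Take the level whose name stands nearest to the geometry's own. There the calculation gives a barrier in electronic energy above the minimum at the reactant end of the path at B3LYP/def2-SVP//B3LYP-D3(BJ)/def2-SVP in the gas phase that comes to 76.9 kcal/mol. Set against the starting value, going from B3LYP-D3(BJ)/def2-SVP to B3LYP/def2-SVP//B3LYP-D3(BJ)/def2-SVP, in electronic energy in the gas phase, moves the barrier, counted from the minimum at the reactant end of the path, by 0.9 kcal/mol, which counts as about the same. For the two ends of the path the calculation gives a reaction energy of 41.3 kcal/mol in electronic energy between the minima at the two ends of the path at B3LYP/def2-SVP//B3LYP-D3(BJ)/def2-SVP in the gas phase.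

What does the remaining level, which differs in both parts of its name, give? For the two ends of the path it gives a reaction energy of 43.2 kcal/mol in electronic energy between the minima at the two ends of the path at ωB97M-V/def2-TZVP//B3LYP-D3(BJ)/def2-SVP in the gas phase. For the climb the calculation gives a barrier in electronic energy above the minimum at the reactant end of the path at ωB97M-V/def2-TZVP//B3LYP-D3(BJ)/def2-SVP in the gas phase that comes to 84.6 kcal/mol. As for the difference, going from B3LYP-D3(BJ)/def2-SVP to ωB97M-V/def2-TZVP//B3LYP-D3(BJ)/def2-SVP, in electronic energy in the gas phase, raises the barrier, counted from the minimum at the reactant end of the path, by 8.6 kcal/mol.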